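Look at the drawing and start with the groups: `FC(F)(F)[C:2]([CH:7]=[C:10]=[O:3])=[O:5].FC(F)(F)[C:1]#[CH:9]>>FC(F)(F)[c:2]1[cH:7][c:10](=[O:3])[c:1](C(F)(F)F)[cH:9][o:5]1` puts a trifluoromethyl group on C1 of the alkyne and another on C2, the carbonyl carbon that holds O5. As drawn, from left to right, this step is a [4+2] cycloaddition of an alpha-oxoketene with an alkyne to a 4H-pyran-4-one.

What is the molecule on the left? You have a ketone and a ketene in one chain: O5 is the ketone oxygen on C2, C7 bears a hydrogen and links C2 to C10, and C10 is the ketene carbon, with O3 at its end. The four atoms O5, C2, C7 and C10 are the stretch that reacts. And its partner? It is a terminal alkyne, and C9, the far end of its triple bond, carries a hydrogen.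

Which bonds are new on the product side? There are two. O5-C9 forms, joining the ketone oxygen to the alkyne's hydrogen-bearing carbon, and C10-C1 forms, joining the ketene carbon to the alkyne carbon with the trifluoromethyl group. Which bonds are gone? As drawn, none breaks outright; what you see are changes of order. O5-C2 drops to a single bond, and C7-C10 drops to a single bond. C2-C7 rises to a double bond, and C9-C1 drops to a double bond.

What stands on the right? It is one molecule, a six-membered ring with one oxygen as a ring member. That ring oxygen is O5, and C10 is the ring's carbonyl carbon, bearing O3.

The class is one in which two molecules become one; the geometries, the harmonic frequencies and the energies all come from one level, B3LYP-D3(BJ)/def2-SVP in the gas phase; each reaction energy is the difference between the separate, relaxed molecules of the two sides: what the product side has, less what the reactant side has; each species counts as an ideal gas at 1 atm, 298.15 K. The electronic reaction energy of this step, -66.5 kcal/mol, becomes -47.0 kcal/mol in free energy: the correction amounts to +19.5 kcal/mol. The entropy term alone comes to +15.5 kcal/mol: the product is one molecule where two moved and turned freely, and that motion is now vibration; beside the entropy term stands +4.0 kcal/mol of zero-point energy and thermal enthalpy. Over all 22,021 computed steps in which two molecules become one, whatever their class, none larger than 28 non-hydrogen atoms, around a median of +18.1 kcal/mol, four in five of the corrections lie from +16.1 kcal/mol to +19.7 kcal/mol; for a step whose class is not counted, that gives: electronic reaction energy plus 18.1 kcal/mol, margin 2.0 kcal/mol. That count is mostly of cycloadditions, though, and a whole class of any kind can lie outside its margin, often at about 15 kcal/mol. +18.8 kcal/mol is the median correction of 277 counted steps of this one class; four in five of them lie from +17.5 kcal/mol to +20.1 kcal/mol; this step's own correction lies inside that range. With the class known, add 18.8 kcal/mol to a further step's electronic reaction energy to get the one in free energy, with a margin of 1.3 kcal/mol, as far as that range reaches from the median; a margin here is on the correction alone, not on the reaction energy's own accuracy. The coarser rule, worked on this step, gives -48.4 kcal/mol where the calculation has -47.0 kcal/mol: 1.4 kcal/mol apart, inside the coarser rule's margin of 2.0 kcal/mol. With the class's median instead, -66.5 kcal/mol plus 18.8 kcal/mol makes -47.7 kcal/mol, 0.7 kcal/mol away from the computed -47.0 kcal/mol, inside the class's margin of 1.3 kcal/mol; here the class's rule comes nearer.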